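Two new bonds have to be made in `C=C/[CH:7]=[N+:4](/C)[O-:3].COC(=O)C[C:9]#[CH:5]>>C=C[C@H:7]1[N:4](C)[O:3][CH:5]=[C:9]1CC(=O)OC`: C7-C9 forms between the carbon of the nitrone's carbon-nitrogen double bond and the inner carbon of the alkyne, and O3-C5 forms between the nitrone's oxygen and the alkyne's terminal carbon; no bond is drawn as breaking. One molecule is a nitrone: C7 carries one hydrogen and a vinyl group and is doubly bonded to N4, which bears a methyl group and the formal positive charge, while O3, singly bonded to N4, bears the formal negative charge. The other molecule is a terminal alkyne: C5 carries a hydrogen, and C9 carries a methylene group that links it to a methyl ester. In the nitrone, C7-N4 drops to a single bond; in the alkyne, C9-C5 drops from a triple to a double bond. The product holds a new ring of five atoms, C7, N4, O3, C5 and C9, and both formal charges are gone. In this ring C7 is a stereocentre that bears the vinyl group, N4 is neutral, and C5 and C9 are the alkene carbons.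

This reaction's class has a card (a summary in numbers, counted over reactions of one class), which rests on 43 reactions of our own computing; each is, as drawn, a 1,3-dipolar cycloaddition of a nitrone to an alkyne; without exception they pair a nitrone with a terminal alkyne; the card takes, of each reaction, the path that bonds the substituted carbon of the alkyne to the carbon end of the dipole. The card's members are told apart by the group on the nitrone's carbon and the group on the triple bond; no other drawn feature differs among them. All energies here are electronic, at ωB97M-V/def2-TZVP//B3LYP-D3(BJ)/def2-SVP in the gas phase, and a barrier is measured from the separated molecules. With 9.8 kcal/mol as their median, eight of ten of the card's barriers fall between 7.8 kcal/mol and 16.5 kcal/mol. For a member left out, the estimate by the others' median lies 2.6 kcal/mol from its calculated barrier on the mean; it comes within two kcal/mol for 53% of the members. For this reaction the estimate, the median of the other members, is 9.6 kcal/mol. Computed for this reaction itself, the barrier is 11.8 kcal/mol. Among the card's barriers this one lies inside the span that holds eight of ten. At 2.2 kcal/mol too low, the estimate's miss is about as large as the card's mean error of 2.6 kcal/mol. At the saddle point, C7-C9 measures 2.22 Å to 2.32 Å in eight of ten of the card's reactions, 2.25 Å by the card's estimate and 2.23 Å in the calculation; O3-C5 measures 1.95 Å to 2.09 Å in eight of ten of the card's reactions, 2.02 Å by the card's estimate and 1.98 Å in the calculation.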